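`[Pd+:5]<-1<-2(<-[CH2:1]=[CH2:4]1)(<-[P:6](c1ccccc1)(CC[P:3]2(c1ccccc1)c1ccccc1)c1ccccc1)[c:2]1cccc(N(Cc2cc([nH][nH]2)=O)C)c1`

Next to Pd5 sit an ethene, held side-on through C1 and C4, an aryl ring bonded through C2, and a pair of phosphorus atoms, P3 and P6: `[Pd+:5]<-1<-2(<-[CH2:1]=[CH2:4]1)(<-[P:6](c1ccccc1)(CC[P:3]2(c1ccccc1)c1ccccc1)c1ccccc1)[c:2]1cccc(N(Cc2cc([nH][nH]2)=O)C)c1>>[Pd+:5]<-1<-23(<-[P:3](c4ccccc4)(c4ccccc4)CC[P:6]1(c1ccccc1)c1ccccc1)<-[c:2]1([cH]2ccc(c1)N(Cc1cc(=O)[nH][nH]1)C)[CH2:4][CH2:1]3`. Further out, the aryl ring carries, meta to C2, a nitrogen with a methyl group and a methylene that leads on to a pyrazolone ring. The drawing shows an insertion of an alkene into a bond between cationic palladium and an aryl carbon. In the starting complex Pd5 carries bis(diphenylphosphino)ethane. The source of the structures and energies is a neural network potential named OrbMol v2. As drawn, C2-C4 forms, Pd5-C4 breaks, C1-C4 drops from a double to a single bond, Pd5-C1 becomes a σ bond and Pd5-C2 loosens. On Pd5, C2 lies opposite P3 at the start and C1 opposite P6 at the end; rearranged forms were left out. At the start the alkene already lies in the plane of the other ligands, and the cost of turning it from an upright form is not counted. The ring that moved stays on Pd5 at the end, side-on through C2 and its neighbour. The complex bears one positive charge overall, with no counterion.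

The forecaster saw the structures, the type of step, the method and a remark on the start, but no number. The forecaster took the cationic metal, held by its chelating diphosphine, to be hungry for electrons, and read the alkene as already aligned for migration. It judged the bond between the metal and C2 somewhat weakened by P3 across the metal. It pictured only a small reorganisation, with the aryl ring turning upright and keeping its π face on the metal as C2 slid toward C4, and it counted this path as easy for aryl groups, which can bond through the ipso carbon and still hold the metal. The phenyl groups on phosphorus, it reasoned, added some crowding that favoured migration. It set the amino side chain aside for the saddle point, as that group sat meta to C2, but noted that it was para to the ortho carbon holding the metal in the product, which ought to strengthen the side-on arene contact filling the site left vacant. With that contact, and a carbon–carbon σ bond gained for a π bond lost, it called the step clearly exothermic. It placed the saddle point fairly early to central, with the metal still gripping the ipso carbon and that bond stretched only a little.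

Now the calculated path, starting with the new carbon-carbon contact. C2-C4 is 2.71 Å before the step, 2.05 Å at the saddle and 1.52 Å after the step. The guess for C2-C4 in the transition state, 2.00 Å, came out 0.05 Å too short. Before the step Pd5-C2 is 2.07 Å, at the transition state 2.14 Å, and the guess for Pd5-C2 in the transition state, 2.13 Å, ended up 0.01 Å too short. Pd5-C4 is 2.32 Å before the step, 2.29 Å in the transition structure and 2.75 Å after the step. C1-C4 passes from 1.36 Å before the step to 1.42 Å in the transition structure and to 1.53 Å after the step, while at the transition state Pd5-C1 is 2.11 Å, after the step 2.07 Å. At the transition state Pd5-P3 comes to 2.29 Å; it is 2.36 Å before the step and 2.24 Å after the step. OrbMol v2 imitates ωB97M-V/def2-TZVPD; a small network taught at this level on similar steps corrected the electronic energies. Pd5-P6 moves from 2.27 Å before the step to 2.32 Å in the transition state and to 2.36 Å after the step. Gas-phase electronic energy is meant, measured from the starting form. The step takes a climb of 9.5 kcal/mol to the saddle point. A single starting conformer lies behind the barrier. The guess for the barrier, 14.0 kcal/mol, ended up 4.5 kcal/mol too high. The end lies 20.6 kcal/mol below the start, and for the end minus the start the guess stood at -16.0 kcal/mol, 4.6 kcal/mol too high. From there the complex faces a barrier of 30.1 kcal/mol for the way back. Just this step of the cycle was computed.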